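Notes to self: one group changed on the alkyne, same diazo partner. Start with the drawing. The first member, the (methoxycarbonyl)methyl one, is `C[C:5](C)=[N+:2]=[N-:3].COC(=O)C[C:9]#[CH:7]>>COC(=O)C[C:9]1=[CH:7][N:3]=[N:2][C:5]1(C)C`. The diazo partner `C[C:5](C)=[N+:2]=[N-:3]` has two methyl groups on C5, and N2 sits between C5 and the terminal nitrogen N3. The alkyne `COC(=O)C[C:9]#[CH:7]` has a hydrogen on C7 and, on C9, a methylene that carries the methyl ester. The second member, the difluoromethyl one, is `C[C:5](C)=[N+:2]=[N-:3].FC(F)[C:9]#[CH:7]>>C[C:5]1(C)[N:2]=[N:3][CH:7]=[C:9]1C(F)F`, with the same diazo partner. Its alkyne `FC(F)[C:9]#[CH:7]` has the same hydrogen on C7, and C9 carries a carbon with two fluorines and one hydrogen.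

In both members C5-C9 and N3-C7 are the two bonds that form, and the reacting atoms make a ring of five atoms at the transition state. The group that varies sits directly on C9, an atom that gains a bond. C5, the atom that bonds to it, has the two methyl groups in both members. In the first member the ester carbonyl stands one methylene away from C9; in the second the fluorines stand on the carbon bonded to C9.

What would the swap do? The forecaster reasoned that any group pulling electron density from the triple bond would lower the barrier for this diazo partner. It reasoned that the difluoromethyl group would pull strongly through its two fluorines and would make C9 more electrophilic. The forecaster judged that the ester would lose its pull across the intervening methylene, and that this alkyne would behave almost like a plain alkyl alkyne. The forecaster expected the difluoromethyl member to have the lower barrier, and it guessed how wide the gap would be.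

What follows is electronic energy at ωB97M-V/def2-TZVP on geometries from B3LYP-D3(BJ)/def2-SVP in the gas phase, with each barrier counted from the separated molecules, wherever nothing else is named. The blind forecast that the difluoromethyl member would have the lower barrier holds: the barrier in electronic energy above the separated molecules at ωB97M-V/def2-TZVP//B3LYP-D3(BJ)/def2-SVP in the gas phase for the difluoromethyl member, 7.6 kcal/mol, is lower than that for the (methoxycarbonyl)methyl member, 12.7 kcal/mol. As for the size of the gap, the blind forecast of 2.0 kcal/mol for the gap by which the difluoromethyl member would lie below the other, both barriers taken in electronic energy above the separated molecules at ωB97M-V/def2-TZVP//B3LYP-D3(BJ)/def2-SVP in the gas phase, came out 3.1 kcal/mol too small. With the swap on C9, the barrier in electronic energy above the separated molecules at ωB97M-V/def2-TZVP//B3LYP-D3(BJ)/def2-SVP in the gas phase of the difluoromethyl member lies 5.1 kcal/mol below that of the (methoxycarbonyl)methyl member.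

Now the transition states. The changed group stands on C9. The bond to ask about is C5-C9, then N3-C7 at the other end of the alkyne. The bond orders are of Wiberg's kind, in the IAO basis, at B3LYP-D3(BJ)/def2-SVP. The transition state is early in both members. At the transition state of the difluoromethyl member, C5-C9 and N3-C7 are about equally far along. Setting the two members side by side, the two members are about the same in the mean share of their change in bond order that the two forming bonds have made, the share of its change in bond order that C5-C9 has made, the share of its change in bond order that N3-C7 has made and the synchronicity, all at the transition state.

The step ends at the rings drawn in `COC(=O)C[C:9]1=[CH:7][N:3]=[N:2][C:5]1(C)C` and `C[C:5]1(C)[N:2]=[N:3][CH:7]=[C:9]1C(F)F`, five-membered in each, with C5 between N2 and C9. For these two products, the reaction energy in electronic energy between the separate, relaxed molecules of the two sides at ωB97M-V/def2-TZVP//B3LYP-D3(BJ)/def2-SVP in the gas phase for the difluoromethyl member, -64.0 kcal/mol, is lower than that for the (methoxycarbonyl)methyl member, -61.7 kcal/mol. A second pair of barriers goes in these notes: the barrier in electronic energy above the separated molecules at B3LYP-D3(BJ)/def2-SVP in the gas phase for the (methoxycarbonyl)methyl member, 9.2 kcal/mol, is higher than that for the difluoromethyl member, 3.1 kcal/mol.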